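`C/[CH:9]=[C:6](\O)[C:7](=[O:8])[O:3]N`

C9-O3 and C7-O3 are the bonds to make and to break in `C/[CH:9]=[C:6](\O)[C:7](=[O:8])[O:3]N>>C[C@@H:9]([O:3]N)[C:6](O)=[C:7]=[O:8]`. A class here gathers steps in which the same bonds change; in this step a carbon-oxygen bond forms, a carbon-oxygen bond breaks, a carbon-carbon single bond becomes a double bond and a carbon-carbon double bond becomes a single bond; its fellow members are steps that start from one molecule, from two public data sets, recomputed here. Of a structure only the changing bonds, and which of them have an atom in common, decide on membership; 10 non-hydrogen atoms is the largest member's size.

What are you looking at on the left? One open-chain molecule with a double bond between C9 and C6. C9 carries a methyl group and a hydrogen, C6 carries a hydroxyl group, and C6 is joined to the carbonyl carbon C7. C7 holds O8 by a double bond and O3 by a single bond, and O3 carries an amino group through its nitrogen. Which carbon takes O3? C9, two bonds away from C7 along the chain: C7-O3 is lost and C9-O3 is the new bond. C6-C9 drops to a single bond, and C7-C6 rises to a double bond. How do the reacting atoms stand at the saddle point? C9, C6, C7 and O3 form a ring of four atoms there, and O8 lies outside it. What is new in the product? C9 now bears O3 with its amino group, beside the methyl group and the hydrogen, and is a stereocentre as drawn; C6, C7 and O8 make up a ketene, with the hydroxyl group on C6.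

Measured from the minimum at the reactant end of the path, the two barriers share one level, B3LYP-D3(BJ)/def2-SVP in the gas phase, which also gave geometries and harmonic frequencies; in this class one molecule passes through the saddle point. To the electronic barrier is added the change in zero-point energy, the energy that a molecule's vibrations keep even at absolute zero. In electronic energy the barrier is 65.9 kcal/mol, with zero-point energy 64.0 kcal/mol: this step's correction comes to -1.9 kcal/mol. -2.5 kcal/mol is the median correction over 284 of the class's steps, and -3.2 kcal/mol to -1.6 kcal/mol holds four in five of them; the step told here lies inside that range. To estimate a further step of this class, take 2.5 kcal/mol off its electronic barrier and expect to be within 0.9 kcal/mol, as for at least four in five counted steps. 65.9 kcal/mol less 2.5 kcal/mol leaves 63.4 kcal/mol; computed: 64.0 kcal/mol; the gap, 0.6 kcal/mol, lies inside the margin.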